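What sits on and next to the reacting atoms of `C[SiH:1](C)[O:8]/[C:9](C(F)(F)F)=[CH:4]\[C:7](c1ccoc1)=[O:5]>>C[SiH:1](C)[O:5]/[C:7](c1ccoc1)=[CH:4]\[C:9](C(F)(F)F)=[O:8]`? Si1 carries two methyl groups and one hydrogen, and its fourth bond runs to O8. O8 stands on C9, which also bears the trifluoromethyl group. C7 bears the furan ring and the carbonyl oxygen O5. Between C9 and C7 lies C4, which carries one hydrogen.

The step drawn here, read from left to right, is a 1,5-shift of a silyl group between the two oxygens of a silyl enol ether of a 1,3-dicarbonyl compound.

What is the reactant? It is a silyl enol ether on the trifluoromethyl side of the chain: O8 links Si1 to C9 by two single bonds, C9 is double-bonded to C4, and C4 is joined by a single bond to C7, the ketone carbon. The furan ring is joined to C7 through a ring carbon that is not next to the ring oxygen. The ring, the trifluoromethyl group and the methyl groups on silicon take no part in the bond changes.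

Which bonds change? O5-Si1 forms and O8-Si1 breaks. In the same step C7-C4 rises to a double bond and C9-O8 rises to a double bond, while O5-C7 drops to a single bond and C4-C9 drops to a single bond.

What is new in the product? The silyl group stands on O5, and C9, with its trifluoromethyl group, is now the ketone carbon. The two ends of the chain carry different groups, so the product is a different compound from the reactant, an isomer of it.

The geometries come from B3LYP-D3(BJ)/def2-SVP; the barriers, electronic energies in the gas phase, count from the reactant at its lowest located minimum. The barrier of this step: 8.4 kcal/mol at B3LYP-D3(BJ)/def2-SVP; 8.7 kcal/mol at ωB97M-V/def2-TZVP; the move, +0.3 kcal/mol. Of its class 96 steps are computed alike: for them that move has a median of +0.1 kcal/mol, and eight of ten lie between -0.4 kcal/mol and +0.6 kcal/mol: this step lies inside that span. Between B3LYP-D3(BJ)/def2-SVP and ωB97M-V/def2-TZVP the class's median move is small, +0.1 kcal/mol: on a next step of this class computed alike it is the allowance that counts: 0.5 kcal/mol around the barrier at B3LYP-D3(BJ)/def2-SVP with the median added, as in eight of ten or more of these steps. For this step too the sum came within the allowance: 8.5 kcal/mol, 0.2 kcal/mol from its barrier at ωB97M-V/def2-TZVP; taken as it is, the barrier at B3LYP-D3(BJ)/def2-SVP misses that at ωB97M-V/def2-TZVP by 0.3 kcal/mol; this step is itself among the 96 steps counted.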